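Let us start with what is drawn. The aldehyde `C=[CH:7][C:3](C)(C)[CH:9]=[O:1]` has a quaternary carbon, C3, in the middle. C3 carries two methyl groups, the vinyl group through C7, and the formyl carbon C9 with its oxygen O1. The other partner is water, `[OH2:5]`, with O5 and H5. The product on the right of the board is the diol `C=[CH:7][CH:9]([OH:1])[C:3](C)(C)[OH:5]`. In it C7 is attached to C9, O5 is attached to C3, and the former H5 is attached to O1.

We go through the bonds one by one. C9-C7 forms. C3-O5 forms. O1-H5 forms. C3-C7 breaks. O5-H5 breaks. The bond C9-O1 drops to a single bond. The reacting atoms close a ring of six atoms at the transition state: C9, C7, C3, O5, H5 and O1.

What would one expect with only these drawings at hand? The forecaster reasoned that no acid is present, so all the charge organisation would have to arise within one transition state. It reasoned that the two methyl groups would steady developing positive character at C3 as the vinyl group leaves. The forecaster pictured the vinyl group bridging between C3 and C9 as it slides across. With five bonds changing through one saddle and no catalyst, the barrier was expected to be very high. For the hydrogen, the forecaster thought that the bond from H5 to O5 would stretch ahead of the bond from H5 to O1, so the breaking change should register ahead of the forming one. The forecaster argued that the vinyl shift would go ahead of the water addition, and it concluded that the path would run in two stages through one saddle. The saddle was expected to be central, since the migrating group should be roughly midway there while the water would be only partly bonded.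

Now we walk the path, and two conventions go on the board. For the energies, energies are given in electronic energy at B3LYP-D3(BJ)/def2-SVP in the gas phase, unless something else is named, and a barrier is counted from the complex of the two partners. For the bonds, by bond order is meant the Wiberg bond order in the IAO basis.

We look at the reactant end and ask where C7 stands between its two carbons and where the water is: at 1% of the stretch of the path in which the bonds change the electronic energy at B3LYP-D3(BJ)/def2-SVP in the gas phase is 21.6 kcal/mol above the complex of the two partners, with C9-C7 at 2.01 Å (bond order 0.17), C3-O5 at 2.90 Å (0.00), O1-H5 at 1.87 Å (0.05), C3-C7 at 1.63 Å (0.88), O5-H5 at 0.98 Å (0.82).

Where does the top of the climb lie? The transition state comes at 49% of the stretch of the path in which the bonds change. On that location, the blind forecast that the transition state would be central holds: judged by how far the bond changes have come, the transition state is central. The height at that place comes out as a 59.7 kcal/mol barrier in electronic energy above the complex of the two partners at B3LYP-D3(BJ)/def2-SVP in the gas phase. A second functional on the same geometry gives a 61.2 kcal/mol barrier in electronic energy above the complex of the two partners at ωB97M-V/def2-TZVP//B3LYP-D3(BJ)/def2-SVP in the gas phase. The blind forecast of 55.0 kcal/mol for the barrier in electronic energy above the complex of the two partners at B3LYP-D3(BJ)/def2-SVP in the gas phase came out 4.7 kcal/mol too low.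

Next we ask about the sequence, carbon skeleton against water. For the two bonds at C7, along the path C9-C7 and C3-C7 change together. For the new bond to oxygen, along the path C3-O5 lags behind C9-C7. The calculation locates these changes on the path: C9-C7 is half changed at 28% of the stretch of the path in which the bonds change, and C3-O5 is half changed at 67% of that stretch.

What about the hydrogen H5 between its two oxygens? The blind forecast that O5-H5 would change before O1-H5 along the path does not hold: along the path O1-H5 and O5-H5 change together.

As to the overall shape of the path, the forecast that the path would run in two stages does not hold: the path has a single stage.

Finally we look at the product end, where the question is what remains between C3 and C7 and between O5 and H5: at 98% of the stretch of the path in which the bonds change the electronic energy at B3LYP-D3(BJ)/def2-SVP in the gas phase is 13.6 kcal/mol above the complex of the two partners, with C9-C7 at 1.51 Å (bond order 1.00), C3-O5 at 1.67 Å (0.84), O1-H5 at 0.98 Å (0.76), C3-C7 at 2.53 Å (0.01), O5-H5 at 1.71 Å (0.11).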